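The forecaster had the structures, the list of bonds that change, the level, the medium and the question, and it had no number from the calculation. The drawing it worked from is `CC[C@:8](CC(=O)C(F)(F)F)([CH2:4]C)[Se@:6](C)=[O:7]>>CC/[C:8](CC(=O)C(F)(F)F)=[CH:4]\C.C[Se:6][OH:7]`. The step drawn here, read from left to right, is a selenoxide syn elimination.

Start with what the drawing shows. C8 carries an ethyl group, a methylene leading to the trifluoromethyl ketone, C4 and the selenium. C4 carries a methyl group and H4. Se6 carries a methyl group and O7. The H4-O7 bond forms, while the H4-C4 and C8-Se6 bonds break. C4-C8 rises to a double bond, Se6-O7 drops to a single bond, and the selenium leaves with its methyl group and with O7, which now holds the former H4.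

The forecaster thought of C8 as a good tertiary departure. The forecaster reasoned that C8 would let the selenium go readily because the alkene forming would be trisubstituted and the C8-Se6 bond would be long and weak. That should bring the barrier down against a secondary case. The forecaster judged that the trifluoromethyl ketone would do only mild harm to the small positive character at C8, with a methylene between the two. The forecaster concluded with one figure for the barrier. For the geometry it expected C8-Se6 to be stretched beyond its normal length and H4 to stand roughly midway between C4 and O7. The forecaster inferred that the transition state would be central.

Now the calculation. Unless something else is named, an energy here is an electronic energy at ωB97M-V/def2-TZVP on geometries from B3LYP-D3(BJ)/def2-SVP in the gas phase and a barrier is counted from the reactant at its lowest located minimum. For the overall step it gives a reaction energy of -0.8 kcal/mol at ωB97M-V/def2-TZVP//B3LYP-D3(BJ)/def2-SVP in the gas phase, in electronic energy, between the separate, relaxed molecules of the two sides. Next comes the climb to the saddle point. With the saddle point and the minima on both sides kept as optimised at B3LYP-D3(BJ)/def2-SVP, the barrier in electronic energy above the reactant at its lowest located minimum in the gas phase comes to 17.9 kcal/mol at B3LYP-D3(BJ)/def2-SVP, 20.9 kcal/mol at B3LYP-D3(BJ)/6-31G(d), 20.5 kcal/mol at B3LYP-D3(BJ)/def2-TZVP, 24.5 kcal/mol at M06-2X/6-31G(d) and 26.2 kcal/mol at ωB97M-V/def2-TZVP. The blind forecast of 21.0 kcal/mol for the barrier in electronic energy above the reactant at its lowest located minimum at ωB97M-V/def2-TZVP//B3LYP-D3(BJ)/def2-SVP in the gas phase proved 5.2 kcal/mol too low.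

A synthetic chemist next asks about the solvent. At B3LYP-D3(BJ)/def2-SVP, in electronic energy, the SMD (solvation model based on density) continuum model of toluene in place of the gas phase raises the barrier, counted from the reactant at its lowest located minimum, by 1.2 kcal/mol. With the polar medium in its place, at B3LYP-D3(BJ)/def2-SVP, in electronic energy, the SMD (solvation model based on density) continuum model of acetonitrile in place of the gas phase raises the barrier, counted from the reactant at its lowest located minimum, by 2.9 kcal/mol.

Now the geometry, bond by bond. The bond that holds H4 to C4 is the place to begin, with an H4-C4 distance of 1.10 Å at the reactant end of the path. Next comes an H4-C4 distance of 1.30 Å at the transition state. The forecast of 1.35 Å for H4-C4 proved 0.05 Å too long, which counts as a hit.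

On the selenium side, the bond from C8 begins with a C8-Se6 distance of 2.07 Å at the reactant end of the path. The optimised structure then has a C8-Se6 distance of 2.56 Å at the transition state. The forecast of 2.40 Å for C8-Se6 proved 0.16 Å too short.

The oxygen end of the hydrogen transfer still needs a look. There the saddle point has an H4-O7 distance of 1.30 Å, and the finished bond has an H4-O7 distance of 0.98 Å at the product end of the path.

Lengths alone leave open how far each bond has travelled, and the electrons need a look as well. The bond orders are of Wiberg's kind, in the IAO basis and the charges are IAO charges, at B3LYP-D3(BJ)/def2-SVP. The selenium opens with Se6 with a charge of 1.07 e at the reactant end of the path and reaches Se6 with a charge of 0.70 e at the transition state. The oxygen opens with O7 with a charge of -0.88 e at the reactant end of the path and reaches O7 with a charge of -0.72 e at the transition state.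

Bond orders come next. The new bond to oxygen stands with an H4-O7 bond order of 0.39, and the carbon framework has a C4-C8 bond order of 1.29. Between the two breaking bonds, the bond order of H4-C4 at the transition state, 0.50, is larger than that of C8-Se6, 0.40. On average the three forming and breaking bonds stand at 48% of their change in bond order at the transition state, with a synchronicity of 0.99 at the transition state. The blind forecast that the transition state would be central holds: this is a central transition state.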